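What could the forecaster see, and what was hidden from it? It saw the two drawn molecules, the product, the list of bonds that change, and the method that would be used. It saw no energy, no length and no bond order. Partner A is `[CH2:8]=[CH:3][C:4](=[CH2:6])OC`, which bears C3, C4, C6 and C8, and partner B is `[CH2:9]=[CH:7]C=O`, which bears C7 and C9. As drawn, the product is a six-membered ring. Two bonds form, C8-C9 and C6-C7. The methoxy group stands on C4, and the aldehyde group stands on C7. The whole change is `CO[C:4]([CH:3]=[CH2:8])=[CH2:6].O=C[CH:7]=[CH2:9]>>CO[C:4]1=[CH:3][CH2:8][CH2:9][C@H:7](C=O)[CH2:6]1`.

From the structures, the forecaster reasoned that the methoxy group would enrich the four-carbon unit in electrons, above all at C6. It reasoned that the aldehyde group would deplete the other double bond, above all at C9. The forecaster judged the pairing mismatched, since it would not join the two termini that it thought most reactive toward each other. It therefore expected a barrier somewhat above that of the other pairing, though it thought the two substituents would still help. The forecaster assumed that counting a free energy from separated molecules would add a further amount for lost translation and rotation. On the geometry, it expected the two forming bonds to be uneven. The forecaster thought C6-C7 should be the longer of them, since it pictured C7 as more hindered than C9 and as the weaker electrophile. It expected both bonds to be much longer than in the product and the four-carbon unit to be only slightly distorted, so the transition state should lie early.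

What has to be known first? The geometry of the saddle point, whose reacting atoms form a ring of six atoms in the endo arrangement, with the aldehyde's carbonyl group s-cis to the C7-C9 double bond. The optimised structure has C8-C9 at 2.02 Å at the transition state. For this bond, the forecast of 2.18 Å for C8-C9 was 0.16 Å too long. At the far end stands C8-C9 at 1.54 Å at the product end of the path. And the other new bond? The same structure shows C6-C7 at 2.53 Å at the transition state. The forecast of 2.40 Å for C6-C7 was 0.13 Å too short, which counts as a hit. Its end value is C6-C7 at 1.55 Å at the product end of the path.

A length alone does not say how far a bond has come, and a second measure is needed. A word on definitions: bond orders are Wiberg bond orders in the IAO basis and charges are IAO charges, at B3LYP-D3(BJ)/def2-SVP. By that measure, C8-C9 has made 49% of its change in bond order at the transition state, and C6-C7 has made 23% of its change in bond order. Across the pair, on average the two forming bonds stand at 36% of their change in bond order. Where on the path does the saddle point then lie? The blind forecast that the transition state would be early holds: this is an early transition state.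

Does charge pass between the two molecules? In the calculation, partner A has given up 0.15 e of charge at the transition state, and partner B has taken up 0.15 e of charge at the transition state.

What does it cost to reach this geometry? An energy needs its convention beforehand: unless something else is named, an energy here is a free energy (low modes after Grimme, 1 atm) at ωB97M-V/def2-TZVP on geometries from B3LYP-D3(BJ)/def2-SVP in the gas phase, and a barrier is counted from the separated molecules. The bending of the first molecule takes 19.6 kcal/mol of electronic energy to distort partner A into its transition-state shape at B3LYP-D3(BJ)/def2-SVP in the gas phase. The second needs 11.1 kcal/mol of electronic energy to distort partner B into its transition-state shape at B3LYP-D3(BJ)/def2-SVP in the gas phase. Against these stands an electronic interaction energy of -19.5 kcal/mol between the two distorted partners at the transition state at B3LYP-D3(BJ)/def2-SVP in the gas phase. The computed result on that surface is a barrier in electronic energy above the separated molecules at B3LYP-D3(BJ)/def2-SVP in the gas phase that comes to 11.1 kcal/mol. How does the product side stand? The calculation finds a reaction energy of -26.3 kcal/mol in free energy (low modes after Grimme, 1 atm) between the separate, relaxed molecules of the two sides at ωB97M-V/def2-TZVP//B3LYP-D3(BJ)/def2-SVP in the gas phase. The remaining question is how high the climb is in the quantity that was asked for. The reaction has a barrier in free energy (low modes after Grimme, 1 atm) above the separated molecules at ωB97M-V/def2-TZVP//B3LYP-D3(BJ)/def2-SVP in the gas phase that comes to 34.1 kcal/mol. Here the blind forecast of 27.0 kcal/mol for the barrier in free energy (low modes after Grimme, 1 atm) above the separated molecules at ωB97M-V/def2-TZVP//B3LYP-D3(BJ)/def2-SVP in the gas phase was 7.1 kcal/mol too low.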